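`c1[cH:3][cH:6][n:2][nH:7]1`

Question: how does the shift of H3 from C3 to C6 in `c1cn[nH]c1` run along its path, where does the transition state lie, and how high is the barrier?

The reactant is a five-membered ring of three carbons and two adjacent nitrogens. With labels it is `c1[cH:3][cH:6][n:2][nH:7]1`. C3 carries H3 and is flanked by two ring carbons, one of them C6. C6 carries a hydrogen of its own and is bonded to N2, the nitrogen that bears no hydrogen. N2 is bonded to N7, which does bear one. In the product `C1=[C+:3][CH2:6][N-:2][NH:7]1` the former H3 stands on C6, so C6 is now a methylene carbon. C3 is drawn with a positive formal charge and N2 with a negative one. Two bonds change as drawn: C6-H3 forms and C3-H3 breaks. C3, C6 and H3 make up the ring of three atoms at the transition state.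

From the structures the forecaster expected a costly step. The forecaster reasoned that the reactant would give up its cyclic conjugation when C6 becomes saturated, and it reasoned that the charged product would offer nothing in return. A hydrogen shift between neighbouring carbons should be expensive in itself, and the unfavourable product should push the barrier up further. The forecaster inferred that the transition state would be late, with H3 close to C6. It reasoned that H3 would have to leave its place at C3 before it could come near C6, so C3-H3 should change before C6-H3. The forecaster assumed that no intermediate would appear, so the path should run in one stage.

Two conventions come before the numbers. For the energies, the level is B3LYP-D3(BJ)/def2-SVP in the gas phase and the energies are given in electronic energy, unless something else is named; a barrier is counted from the minimum at the reactant end of the path. For the bonds, by bond order is meant the Wiberg bond order in the IAO basis.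

The place to look near the reactant end is H3 between its two carbons: at 6% of the stretch of the path in which the bonds change the electronic energy at B3LYP-D3(BJ)/def2-SVP in the gas phase is 51.9 kcal/mol above the minimum at the reactant end of the path, with C6-H3 at 1.73 Å (bond order 0.05), C3-H3 at 1.14 Å (0.88). Next to look at is the same pair of distances near the product end, where at 98% of that stretch the energy is 85.4 kcal/mol, with C6-H3 at 1.12 Å (bond order 0.83), C3-H3 at 1.95 Å (0.06).

Where does the top lie between these two points? In the calculation the transition state comes at 65% of the stretch of the path in which the bonds change. On its position, the blind forecast that the transition state would be late holds: judged by how far the bond changes have come, the transition state is late. At that point C3-H3 and C6-H3 are about equally far along at the transition state.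

Do the two bonds to H3 change one after the other? On the sequence, the blind forecast that C3-H3 would change before C6-H3 along the path stays open: the calculation does not settle it. On the number of stages, the forecast that the path would run in one stage holds: the path has a single stage.

How high is the top? The calculation gives a barrier of 88.0 kcal/mol in electronic energy above the minimum at the reactant end of the path at B3LYP-D3(BJ)/def2-SVP in the gas phase. With the second functional on the same geometry it gives a barrier of 85.8 kcal/mol in electronic energy above the minimum at the reactant end of the path at ωB97M-V/def2-TZVP//B3LYP-D3(BJ)/def2-SVP in the gas phase. As for the height, the blind forecast of 72.0 kcal/mol for the barrier in electronic energy above the minimum at the reactant end of the path at B3LYP-D3(BJ)/def2-SVP in the gas phase came out 16.0 kcal/mol too low.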